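What did the forecaster have in hand, and what was missing? It had the drawn structures, the list of bonds that change, and the question. It had no energy, no length and no bond order from any calculation.

The structures can be read by anyone. The reactant `[H]/N=[C:6]1/CC[C:8](O)([C:1]#N)[O:2]1` is a five-membered ring in which O2 links C6 and C8. C6 carries the imine nitrogen. C8 carries a hydroxyl group and the cyano group, whose carbon is C1. In the product `[H]/N=[C:6](/CC[C:8](O)=[O:2])[C:1]#N` the ring is open. C8-C1 breaks, C6-O2 breaks, and C6-C1 forms. C8-O2 rises to a double bond, giving the carboxylic acid. The reacting atoms C1, C8, O2 and C6 make a ring of four at the transition state.

From this the forecaster reasoned that the cyano group would pass across somewhat like a cyanide anion. It thought that C8 would be stabilised by becoming an acid carbonyl, and that C6 would be supported by the lone pair of the imine nitrogen as the oxygen departs. The forecaster judged the cyano group a poor migrating group in a neutral molecule without a medium around it. It expected the price of bridging C6 and C8 across the ring oxygen to be felt in the barrier, but it guessed that two well stabilised termini would take something off again. The forecaster pictured C1 roughly midway between its old and new partners. The breaking bond should then be stretched, and the forming bond was expected to be somewhat the longer of the two, since the cyanide would have to swing some distance. With the changes balanced, the forecaster concluded that the transition state would be central.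

What has to be known first? Where C1 stands at the saddle point. The optimised structure has C6-C1 measuring 2.39 Å at the transition state, against C6-C1 measuring 1.46 Å at the product end of the path. On that distance, the blind forecast of 2.15 Å for C6-C1 at the transition state came out 0.24 Å too short. And the bond that C1 leaves? It starts as C8-C1 measuring 1.49 Å at the reactant end of the path, and the saddle point shows C8-C1 measuring 2.47 Å at the transition state. The forecast of 2.02 Å for C8-C1 came out 0.45 Å too short. Set side by side, C8-C1 at the transition state, 2.47 Å, is longer than C6-C1, 2.39 Å. The guess that the forming bond would be the longer of the two did not hold.

How far has each bond come? A convention is needed for that: the charges are IAO charges and the bond orders are of Wiberg's kind, in the IAO basis, at B3LYP-D3(BJ)/def2-SVP. By this count C8-C1 stands at 89% of its change in bond order at the transition state, and C6-C1 stands at 18% of its change in bond order. For the ring bond to oxygen, C6-O2 stands at 54% of its change in bond order. Does C1 carry charge while it is held by neither carbon? The calculation finds C1 with a charge of 0.08 e at the reactant end of the path and C1 with a charge of -0.37 e at the transition state. Over all of them, the three forming and breaking bonds have made 54% of their change in bond order on average. As to the place of the saddle point on the path, the blind forecast that the transition state would be central holds: the transition state is central.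

How high is the climb? The convention comes with it: what follows is electronic energy at M06-2X/def2-TZVP on geometries from B3LYP-D3(BJ)/def2-SVP in the gas phase wherever nothing else is named, with each barrier counted from the minimum at the reactant end of the path. Where does the path end? The ring opening has a reaction energy in electronic energy between the minima at the two ends of the path at M06-2X/def2-TZVP//B3LYP-D3(BJ)/def2-SVP in the gas phase that comes to -6.7 kcal/mol. Does the choice of functional matter? One alternative yields a barrier of 60.3 kcal/mol in electronic energy above the minimum at the reactant end of the path at ωB97M-V/def2-TZVP//B3LYP-D3(BJ)/def2-SVP in the gas phase. The geometry's own level has a barrier of 60.9 kcal/mol in electronic energy above the minimum at the reactant end of the path at B3LYP-D3(BJ)/def2-SVP in the gas phase. The figure to be judged is a barrier of 63.0 kcal/mol in electronic energy above the minimum at the reactant end of the path at M06-2X/def2-TZVP//B3LYP-D3(BJ)/def2-SVP in the gas phase. Against this value, the blind forecast of 38.0 kcal/mol for the barrier in electronic energy above the minimum at the reactant end of the path at M06-2X/def2-TZVP//B3LYP-D3(BJ)/def2-SVP in the gas phase came out 25.0 kcal/mol too low.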